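Look at the reactant with me, `O=C(O)[C:5](C[CH2:7][OH:4])=[O:8]`, and read off what sits where. C5 is a ketone carbon, doubly bonded to O8. On one side it bears a carboxylic acid group, on the other a methylene group. That methylene carbon is bonded to C7, and C7 bears the hydrogen H7 and the hydroxyl oxygen O4, which in turn bears H4. Now the product, `O=C(O)[CH:5](C[CH:7]=[O:4])[OH:8]`. What has changed? The former H7 stands on C5, the former H4 stands on O8, and C7 is an aldehyde carbon.

Which bonds does that take? C7-H7 breaks and C5-H7 forms. O4-H4 breaks and O8-H4 forms. C5-O8 drops to a single bond, and C7-O4 rises to a double bond. Two hydrogens change places, one from carbon to carbon and one from oxygen to oxygen, and the reacting atoms C7, H7, C5, O8, H4 and O4 make up a ring of six atoms at the transition state.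

What would you say from the drawing alone? A forecaster who saw only the structures tried this. The forecaster pictured both hydrogens changing hands in one transition state. It reasoned that H4 would have a comfortable ring of six to work in, while H7 would have to bridge two carbons separated by a single methylene group in a bent contact. The forecaster argued that this bent arrangement, with the need to partly break a strong bond from carbon to hydrogen, should make the barrier high. It thought the acid group on C5 and the incoming proton on O8 would help somewhat, but that neither would remove the geometric penalty. The forecaster expected the bent geometry to keep the new bond from C5 to H7 long. It reasoned that the proton transfer should be the easier of the two, so that the oxygen-hydrogen bond being given up would be stretched and would be further along than the new carbon-hydrogen bond.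

Now the saddle point itself. How long are the four bonds to hydrogen there? The calculation gives 1.39 Å for C7-H7 and 1.36 Å for O4-H4 and 1.57 Å for C5-H7 and 1.13 Å for O8-H4 at the transition state. On the breaking bond at oxygen: the forecast of 1.20 Å for O4-H4 was 0.16 Å too short. On the forming bond at carbon: the forecast of 1.40 Å for C5-H7 was 0.17 Å too short.

Lengths of different kinds of bond are awkward to set side by side, and bond orders serve us here; by bond order is meant the Wiberg bond order in the IAO basis, by charge the IAO charge, at B3LYP-D3(BJ)/def2-SVP on the data set's geometries. On the proton's two bonds: O4-H4 has made 63% of its change in bond order at the transition state, and O8-H4 has made 62% of its change in bond order. On the other hydrogen's two bonds: C7-H7 has made 48% of its change in bond order, and C5-H7 has made 37% of its change in bond order. On the pair that was asked about: the blind forecast that O4-H4 would be further along than C5-H7 at the transition state holds: at the transition state, C5-H7 is less advanced than O4-H4. What of the two carbon-oxygen bonds? The calculation gives a C5-O8 bond order of 1.33 at the transition state and a C7-O4 bond order of 1.37. And where does the whole picture stand between the two sides? Here on average the four forming and breaking bonds stand at 52% of their change in bond order, and the saddle point is central.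

Does H7 carry much charge in that picture? The calculation gives a charge of 0.06 e on H7 at the transition state, beside a charge of 0.33 e on H4.

Only now do we ask about energy, and a convention comes with it: unless something else is named, an energy here is an electronic energy at B3LYP-D3/TZVP in the gas phase, and a barrier is counted from the reactant as the data set optimised it on its own. The saddle point and the energies, at B3LYP-D3/TZVP, come from the RGD1 data set, which assigned the saddle point to this reaction with a trained classifier and reports no path followed from it at a DFT level; ours, on the data set's geometries, are the bond orders and charges, at B3LYP-D3(BJ)/def2-SVP. The data set lists this step in the opposite direction: the side told here as the reactant is the one that it lists as the product, and the barrier told here is counted from the data set's own energies of the saddle point and of that side.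

How high is the barrier? The calculation gives a barrier of 59.8 kcal/mol in electronic energy at B3LYP-D3/TZVP in the gas phase (above the reactant as the data set optimised it on its own). On that height: the blind forecast of 42.0 kcal/mol for the barrier in electronic energy at B3LYP-D3/TZVP in the gas phase (above the reactant as the data set optimised it on its own) was 17.8 kcal/mol too low. How do the two sides compare? The calculation gives a -1.0 kcal/mol reaction energy in electronic energy at B3LYP-D3/TZVP in the gas phase (between the molecules of the two sides, each as the data set optimised it on its own). For the way back, the calculation gives a reverse barrier in electronic energy at B3LYP-D3/TZVP in the gas phase (above the product as the data set optimised it on its own) that comes to 60.9 kcal/mol.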